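Let us start with what our forecaster can see on this board: the structures, the bonds that change, the level, the medium and the question asked. What it cannot see is a single number from the calculation.

The step as drawn is `O=[C:9]1[CH2:7][C@@:3](c2cccc(Cl)c2)(C(F)(F)F)[O:8]1>>O=[C:9]=[CH2:7].FC(F)(F)[C:3](c1cccc(Cl)c1)=[O:8]`. On the left we have a four-membered lactone ring. Its carbon C3 carries the chlorophenyl ring and the trifluoromethyl group, C7 is a methylene, C9 carries the carbonyl oxygen, and O8 links C3 to C9. On the right stand two separate molecules: `[CH2:7]=[C:9]=O`, built from C9 and C7, and `[O:8]=[C:3](c1cccc(Cl)c1)C(F)(F)F`, built from C3 and O8. Reading the two sides against each other, we see that C7-C3 and O8-C9 break, while C7-C9 rises to a double bond and C3-O8 rises to a double bond.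

The step drawn here, read from left to right, is a [2+2] cycloreversion of a beta-lactone to a ketene and a carbonyl compound.

Now let us walk through the reasoning that the forecaster offers from this drawing. The forecaster reasoned that two ring bonds would be given up for two pi bonds, and that this made the fragmentation of a saturated ring strongly uphill. The forecaster inferred the height of the barrier from that balance. With so uphill a balance, the forecaster expected a late, product-like transition state. Turning to the ring bonds, the forecaster judged the carbon-carbon bond to be the weaker and more polarisable one. It expected C7-C3 to be stretched strongly. The forecaster reasoned that the acyl-oxygen bond O8-C9 would lengthen only moderately, because the ring oxygen would stay bound to the carbonyl carbon.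

Let us turn to the energies. The level is ωB97X-D/def2-TZVP//B3LYP-D3(BJ)/def2-SVP in the gas phase and the energies are given in electronic energy, unless something else is named; a barrier is counted from the reactant at its lowest located minimum. Comparing the separated molecules with the ring, we have a reaction energy in electronic energy between the separate, relaxed molecules of the two sides at ωB97X-D/def2-TZVP//B3LYP-D3(BJ)/def2-SVP in the gas phase that comes to 30.8 kcal/mol. Now the climb to the saddle point. In the calculation, keeping the structures of the saddle point and of the minima on both sides as B3LYP-D3(BJ)/def2-SVP gave them, the barrier in electronic energy above the reactant at its lowest located minimum in the gas phase is 53.1 kcal/mol at B3LYP-D3(BJ)/def2-SVP, 53.1 kcal/mol at B3LYP/6-31G(d), 50.4 kcal/mol at B3LYP-D3(BJ)/def2-TZVP, 57.7 kcal/mol at M06-2X/def2-TZVP and 59.9 kcal/mol at ωB97X-D/def2-TZVP. The blind forecast of 46.0 kcal/mol for the barrier in electronic energy above the reactant at its lowest located minimum at ωB97X-D/def2-TZVP//B3LYP-D3(BJ)/def2-SVP in the gas phase lies 13.9 kcal/mol under the calculated value.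

We also ask what a surrounding medium does to this height. Going from the gas phase to the SMD (solvation model based on density) continuum model of acetonitrile at B3LYP-D3(BJ)/def2-SVP, in electronic energy, raises the barrier, counted from the reactant at its lowest located minimum, by 2.6 kcal/mol. Likewise, going from the gas phase to the SMD (solvation model based on density) continuum model of toluene at B3LYP-D3(BJ)/def2-SVP, in electronic energy, raises the barrier, counted from the reactant at its lowest located minimum, by 1.4 kcal/mol.

Now to the structure of the saddle point itself. It has a single imaginary frequency of 563i cm-1, and the path has a single stage. We can trace the carbon-carbon bond of the ring from a C7-C3 distance of 1.55 Å at the reactant end of the path to a C7-C3 distance of 2.17 Å at the transition state. The forecast of 2.20 Å for C7-C3 is 0.03 Å longer than the calculated value and counts as a hit.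

The second ring bond on our board comes with an O8-C9 distance of 1.38 Å at the reactant end of the path and then an O8-C9 distance of 1.87 Å at the transition state. The forecast of 1.75 Å for O8-C9 is 0.12 Å shorter than the calculated value and counts as a hit.

We move from distances to the electrons. By bond order is meant the Wiberg bond order in the IAO basis, by charge the IAO charge, at B3LYP-D3(BJ)/def2-SVP. At the methylene end we have a charge of -0.33 e on C7 at the reactant end of the path and then a charge of -0.44 e on C7 at the transition state. The quaternary carbon shows a charge of 0.18 e on C3 at the reactant end of the path and then a charge of 0.29 e on C3 at the transition state. The ring oxygen carries a charge of -0.36 e on O8 at the reactant end of the path and then a charge of -0.46 e on O8 at the transition state. The carbonyl carbon has a charge of 0.54 e on C9 at the reactant end of the path and then a charge of 0.49 e on C9 at the transition state.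

Across the ring, the bond order of C7-C3 at the transition state, 0.37, and that of O8-C9, 0.37, are about the same. The two bonds that remain across the step carry a bond order of 1.34 for C7-C9 at the transition state and a bond order of 1.33 for C3-O8. Watching the atoms move through the saddle point, we note that C7-C3 makes up 36% of the stretching of the two breaking bonds in the imaginary mode, and O8-C9 makes up 64% of the stretching of the two breaking bonds in the imaginary mode.

That leaves the position of the saddle point along the path. Bond by bond, C7-C3 has made 62% of its change in bond order at the transition state, and O8-C9 has made 63% of its change in bond order. On average the two breaking bonds stand at 63% of their change in bond order. At the transition state, O8-C9 and C7-C3 are about equally far along. The blind forecast that the transition state would be late holds: the saddle point is late.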